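`Nn1[c:4](N)[n:8][cH:2][cH:3]1`

At the saddle point C4, C3 and the spectator nitrogen between them form a ring of three atoms, while the reacting atoms C4, N8, C2 and C3 form a larger ring, and the bond that completes both is C4-C3, which forms in this step. The starting compound `Nn1[c:4](N)[n:8][cH:2][cH:3]1` is drawn as a single five-membered ring. In that compound C4 carries an amino group and is bonded to N8 and to the ring nitrogen that bears the second amino group; C3 is bonded to that same nitrogen and to C2. The new bond therefore joins two carbons that are both attached to the substituted nitrogen, and the product `NN1[C:4]2(N)[N:8]=[CH:2][CH:3]12` is drawn as two fused rings that share it. The remaining changes can be read off the drawings. C3-C2 drops to a single bond. C2-N8 rises to a double bond. C4, which becomes a carbon with four single bonds, keeps its link to N8, and C4-N8 drops to a single bond.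

The whole of this case is one labelled equation, `Nn1[c:4](N)[n:8][cH:2][cH:3]1>>NN1[C:4]2(N)[N:8]=[CH:2][CH:3]12`, and one located saddle point with the minima on both sides of it. Two things are open. How high does the saddle point lie above the starting compound? And how much does that height move when the energy is evaluated again at another level on the structures already in hand?

A convention is needed before any value is quoted: what follows is electronic energy at B3LYP-D3(BJ)/def2-SVP in the gas phase wherever nothing else is named, with each barrier counted from the minimum at the reactant end of the path. For the closure of C4-C3 the optimisation and its own energies yield a barrier of 95.8 kcal/mol in electronic energy above the minimum at the reactant end of the path at B3LYP-D3(BJ)/def2-SVP in the gas phase. The energy change of the step, taken in the same way, appears as a reaction energy in electronic energy between the minima at the two ends of the path at B3LYP-D3(BJ)/def2-SVP in the gas phase that comes to 82.5 kcal/mol.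

The other two levels are considered in turn. With the first of them the calculation finds a barrier of 91.0 kcal/mol in electronic energy above the minimum at the reactant end of the path at M06-2X/def2-TZVP//B3LYP-D3(BJ)/def2-SVP in the gas phase. Set against the starting value, going from B3LYP-D3(BJ)/def2-SVP to M06-2X/def2-TZVP//B3LYP-D3(BJ)/def2-SVP, in electronic energy in the gas phase, lowers the barrier, counted from the minimum at the reactant end of the path, by 4.8 kcal/mol. The product end is described by a reaction energy in electronic energy between the minima at the two ends of the path at M06-2X/def2-TZVP//B3LYP-D3(BJ)/def2-SVP in the gas phase that comes to 77.1 kcal/mol.

The second re-evaluation returns a barrier of 89.4 kcal/mol in electronic energy above the minimum at the reactant end of the path at ωB97M-V/def2-TZVP//B3LYP-D3(BJ)/def2-SVP in the gas phase. Here going from B3LYP-D3(BJ)/def2-SVP to ωB97M-V/def2-TZVP//B3LYP-D3(BJ)/def2-SVP, in electronic energy in the gas phase, lowers the barrier, counted from the minimum at the reactant end of the path, by 6.4 kcal/mol. What is shown concerns these three levels and this single saddle point, and the last entry for the product end is a reaction energy in electronic energy between the minima at the two ends of the path at ωB97M-V/def2-TZVP//B3LYP-D3(BJ)/def2-SVP in the gas phase that comes to 75.8 kcal/mol.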